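`CCC[C:1](/[CH:3]=[N:4]/C)=[C:5](\C)[CH3:7]`

A propyl group on C1, two methyl groups on C5 and a methyl group on N4 stand at the reacting atoms of `CCC[C:1](/[CH:3]=[N:4]/C)=[C:5](\C)[CH3:7]>>CCC/[C:1](=[CH:3]/[NH:4]C)[C:5](C)=[CH2:7]`. As drawn, from left to right, this step is a [1,5] sigmatropic shift of hydrogen from a methyl group, cis to the imine carbon and facing the lone pair of nitrogen, to the nitrogen of a 1-azadiene, giving a dienamine. The reactant, `CCCC(/C=N/C)=C(C)C`, is a conjugated imine: its double bonds C3-N4 and C5-C1 are linked through the single bond C1-C3, and C7 is one of the two methyl carbons on C5. The product, `[CH2:7]=[C:5](C)/[C:1](=[CH:3]\[NH:4]C)CCC`, is an isomer of the reactant and carries an amine nitrogen at N4 and a terminal methylene carbon at C7. Between the two structures one bond forms, H7-N4, and one bond breaks, H7-C7. H7 leaves one end of a chain of five atoms, C7 to N4, and arrives at the other end. C7 holds three hydrogens on the left and two on the right; N4 holds none on the left and one on the right. Along the chain the drawing redistributes the double bonds: C7-C5 rises to a double bond and C5-C1 drops to a single bond. At the nitrogen end, C1-C3 rises to a double bond and C3-N4 drops to a single bond. Every atom in both structures is formally uncharged. The class is one in which one molecule becomes another; the geometries, the harmonic frequencies and the energies all come from one level, B3LYP-D3(BJ)/def2-SVP in the gas phase; a reaction energy here is the product side's energy less the reactant side's, taken between the reactant and the product, each at its lowest located minimum. This step's reaction energy is 6.3 kcal/mol in electronic energy and 6.8 kcal/mol with zero-point energy: a correction of +0.5 kcal/mol. With the count of molecules unchanged no vibration is won from free motion or lost to it; each vibration holds zero-point energy even at absolute zero, and the correction comes from how stiff the vibrations are on either side. Over all 14,077 computed steps in which one molecule becomes another, whatever their class, none larger than 26 non-hydrogen atoms, the correction has a median of 0.0 kcal/mol, and four in five lie between -0.9 kcal/mol and +1.8 kcal/mol; so a step of no known class is estimated by its electronic reaction energy unchanged, with 1.8 kcal/mol as the margin. Set apart as this class, 71 counted steps show a median correction of +0.9 kcal/mol, with +0.8 kcal/mol to +1.2 kcal/mol for four in five; the step told here stands under that range. With the class known, add 0.9 kcal/mol to a further step's electronic reaction energy to get the one with zero-point energy, with a margin of 0.3 kcal/mol (how far that range reaches from its median); neither margin says how accurate a reaction energy is at this level: each measures the spread of the correction. Here the rule by the count of molecules leaves 6.3 kcal/mol as it stands, and the calculation gives 6.8 kcal/mol: a gap of 0.5 kcal/mol, inside that rule's margin of 1.8 kcal/mol. The class's rule on this step: 6.3 kcal/mol plus 0.9 kcal/mol gives 7.2 kcal/mol, 0.4 kcal/mol from the computed 6.8 kcal/mol, outside the class's margin of 0.3 kcal/mol; the nearer estimate is the class's.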